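The forecaster could see two drawn structures, the list of bonds that change, and the method and medium that were to be used; no energy, no length and no charge from the calculation was available to it. The reactant is `COCC(C)(N)OO`, labelled `C[O:2][CH2:1][C:7](C)(N)[O:5]O`, and the product is `C[O:2][C:7](C)(N)[CH2:1][O:5]O`. In the reactant the methoxy oxygen O2 is bonded to the methylene carbon C1. The neighbouring carbon C7 bears a methyl group, an amino group and the hydroperoxy group, which is attached through O5. In the product the two oxygen substituents have changed places. The bond C7-O2 forms and the bond C1-O5 forms, while C7-O5 breaks and C1-O2 breaks. The bond between C1 and C7 stays, so the reacting atoms C1, O2, C7 and O5 make up a ring of four atoms at the transition state.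

The forecaster reasoned that an exchange of two groups across one carbon-carbon bond should be intrinsically costly. It pictured both oxygens bridging the two carbons at once, and it thought that each carbon would be pushed toward a geometry with five partners. In the forecaster's view the substituents would give only limited help. The forecaster argued that the amino and methyl groups on C7 should stabilise positive character arising there as O5 departs, and that the peroxide oxygen should let its bond to C7 stretch cheaply. The forecaster judged the methoxy oxygen to be the poorer leaving group from the primary carbon C1, and it thought that the amino lone pair would compete with the incoming O2. The barrier was accordingly expected to lie in the range that the forecaster associated with thermal exchanges of this type. The forecaster reasoned that reactant and product should be close in energy, since both would carry a tertiary carbon bearing nitrogen and one oxygen, with the other oxygen on the primary carbon. The forecaster inferred that the migrating groups should be about midway in their transfer at the saddle point, so a central transition state was expected. For the two partial bonds at C1 the forecaster assumed lengths of the kind it thought usual for bridged transition states, and it expected C1-O2 to be the slightly shorter one because it thought the methoxy oxygen the more reluctant migrator.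

The geometry comes first. The bond that breaks at C1 starts with C1-O2 measuring 1.40 Å at the reactant end of the path, and the optimised saddle point has C1-O2 measuring 1.84 Å at the transition state. On this bond, the forecast of 1.98 Å for C1-O2 came out 0.14 Å too long, which counts as a hit. The bond that forms at the same carbon shows C1-O5 measuring 1.90 Å, on its way to C1-O5 measuring 1.41 Å at the product end of the path. The blind forecast of 2.05 Å for C1-O5 at the transition state came out 0.15 Å too long, which counts as a hit. At the other carbon, C7, the two partial bonds can be set against these: C7-O5 at the transition state, 2.30 Å, is longer than C1-O2, 1.84 Å, and C7-O2 at the transition state, 2.14 Å, is longer than C1-O5, 1.90 Å.

How far each bond has come is a question of bond orders; the charges are IAO charges and the bond orders are of Wiberg's kind, in the IAO basis, at B3LYP-D3(BJ)/def2-SVP. At C7, C7-O5 has made 91% of its change in bond order at the transition state, and C7-O2 has made 20% of its change in bond order. At C1, C1-O2 has made 55% of its change in bond order, and C1-O5 has made 41% of its change in bond order. As to the course of the motion, the path runs in one stage, and along the path C7-O2 lags behind C7-O5. Over the whole ring, the four forming and breaking bonds have made 52% of their change in bond order on average at the transition state. Regarding the position of the saddle point, the blind forecast that the transition state would be central holds: the transition state is central.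

The height of the saddle point remains, and for it energies are given in electronic energy at ωB97M-V/def2-TZVP//B3LYP-D3(BJ)/def2-SVP in the gas phase, unless something else is named, and a barrier is counted from the minimum at the reactant end of the path. The product side gives a 4.5 kcal/mol reaction energy in electronic energy between the minima at the two ends of the path at ωB97M-V/def2-TZVP//B3LYP-D3(BJ)/def2-SVP in the gas phase. At this level the step is more uphill than the forecaster expected in guessing that reactant and product would be close in energy. The calculation finds a 67.4 kcal/mol barrier in electronic energy above the minimum at the reactant end of the path at ωB97M-V/def2-TZVP//B3LYP-D3(BJ)/def2-SVP in the gas phase. Against this value, the blind forecast of 55.0 kcal/mol for the barrier in electronic energy above the minimum at the reactant end of the path at ωB97M-V/def2-TZVP//B3LYP-D3(BJ)/def2-SVP in the gas phase came out 12.4 kcal/mol too low.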